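`N#C[CH2:9][C:4](=O)[CH:2]=[N+:3]=[N-:7]`

C9-C2 has to form, while C9-C4 and C2-N3 have to break: one new bond and two lost, all in one step. I'm writing the whole reaction down so the labels stay in front of me: `N#C[CH2:9][C:4](=O)[CH:2]=[N+:3]=[N-:7]>>N#C[CH2:9][CH:2]=[C:4]=O.[N:3]#[N:7]`.

The reactant is `N#CCC(=O)C=[N+]=[N-]`, labelled `N#C[CH2:9][C:4](=O)[CH:2]=[N+:3]=[N-:7]`. Reading along the chain: a cyano group sits on the methylene carbon C9, and C9 is bonded to the carbonyl carbon C4. C4 carries its oxygen and is bonded to C2. C2 carries one hydrogen and the diazo unit, with N3 in the middle holding the formal plus charge and N7 at the end holding the formal minus charge. The molecule is an open chain and neutral overall.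

Two more bonds matter here. C4-C2, drawn single in the reactant, rises to a double bond. N3-N7, drawn double, rises to a triple bond.

One molecule goes in and two come out. The first product is the ketene `N#CCC=C=O`, labelled `N#C[CH2:9][CH:2]=[C:4]=O`. The order of the three carbons along the chain has changed from C9, C4, C2 to C9, C2, C4. The cyano group is still on C9, which is still a methylene carbon and now sits on C2. C2 keeps its hydrogen. C4 keeps its oxygen and ends up as the central carbon of the ketene unit, double-bonded on both sides. The second product is molecular nitrogen, `[N:3]#[N:7]`, made of N3 and N7, and the formal charges of the diazo unit are gone from both products.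

56 reactions that we have computed ourselves make up a card of this reaction's class: each, as drawn, a Wolff rearrangement, each with a path that joins its two ends; all of them start from a diazoketone in which a primary carbon shifts (Wolff). Energies are electronic energies at ωB97M-V/def2-TZVP//B3LYP-D3(BJ)/def2-SVP in the gas phase; a barrier counts from the minimum at the reactant end of the path. The card's barriers have a median of 34.0 kcal/mol; eight of ten lie between 33.0 kcal/mol and 36.1 kcal/mol. As an estimate for a member left out, the median of the others has a mean absolute error of 1.0 kcal/mol; for 88% of the members it lies within two kcal/mol. Made without this reaction, the estimate is 34.0 kcal/mol. Calculated, the barrier is 37.7 kcal/mol. That lies over the upper end of the span of the card's middle eight tenths. The estimate missed by 3.7 kcal/mol, too low; that is larger than the card's mean error of 1.0 kcal/mol. At the saddle point, C9-C2: between 2.20 Å and 2.24 Å in eight of ten of the card's reactions, 2.22 Å by the card's estimate, 2.21 Å in the calculation; C9-C4: between 1.59 Å and 1.64 Å in eight of ten of the card's reactions, 1.60 Å by the card's estimate, 1.65 Å in the calculation; C2-N3: between 2.11 Å and 2.23 Å in eight of ten of the card's reactions, 2.19 Å by the card's estimate, 2.20 Å in the calculation. By how far its bonds have changed, this is a central transition state.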